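Here is the problem. Take the step `[H]/N=[C:3](\N)[N:5](C)/[C:7](C)=[N:4]/[H]>>[H]/N=[C:3](\N)[NH:4]/[C:7](C)=[N:5]/C`. How high is the barrier, and how long are N5-C3 and C3-N4 at the transition state? The convention comes with it: what follows is electronic energy at B3LYP-D3/TZVP in the gas phase wherever nothing else is named, with each barrier counted from the reactant as the data set optimised it on its own. The energies are the RGD1 data set's own, at B3LYP-D3/TZVP; the set assigned the saddle point to this reaction with a trained classifier and reports no path followed from it at a DFT level; bond orders and charges are ours, at B3LYP-D3(BJ)/def2-SVP on the data set's geometries. The data set lists this step in the opposite direction: the side told here as the reactant is the one that it lists as the product, and the barrier told here is counted from the data set's own energies of the saddle point and of that side.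

I read the reactant. N5 is the central nitrogen. It carries a methyl group and is bonded to two carbons, C3 and C7. C3 is a guanidine carbon with an amino group and an imine nitrogen. C7 carries a methyl group and a double bond to N4, and N4 bears a hydrogen.

Now I read the product. C3 keeps its amino group and its imine nitrogen, but its third neighbour is now N4. N4 keeps its hydrogen and sits between C3 and C7. N5 keeps its methyl group and is now the imine nitrogen on C7.

So I commit to the bond list. N5-C3 breaks. C3-N4 forms. C7-N4 drops to a single bond. N5-C7 rises to a double bond. No hydrogen changes its place. The whole guanidine carbon C3, with its two nitrogen groups, changes from one nitrogen of the C7 unit to the other.

What kind of transition state is this? The atoms involved are C3, N5, C7 and N4. They close on themselves, so the reacting atoms form a ring of four atoms. C3 has to be held by both nitrogens in that one picture.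

How long are the two bonds to C3 there? The calculation gives 1.76 Å for N5-C3 and 1.74 Å for C3-N4 at the transition state. Set side by side, N5-C3 at the transition state, 1.76 Å, and C3-N4, 1.74 Å, are about the same.

How much bonding is left in each? I need a definition for that: the charges are IAO charges and the bond orders are of Wiberg's kind, in the IAO basis, at B3LYP-D3(BJ)/def2-SVP on the data set's geometries. The calculation gives an N5-C3 bond order of 0.54 at the transition state and a C3-N4 bond order of 0.58. What of the two bonds at C7? There the saddle point has a C7-N4 bond order of 1.33 and an N5-C7 bond order of 1.53.

Where does the saddle point stand between the two sides? On the bond orders, the two forming and breaking bonds have made 51% of their change in bond order on average. The verdict of the calculation: this is a central transition state.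

How high is the climb for a four-membered ring of this kind? The calculation gives a barrier in electronic energy at B3LYP-D3/TZVP in the gas phase (above the reactant as the data set optimised it on its own) that comes to 48.4 kcal/mol.

What does the exchange of nitrogens yield in energy? The calculation gives a reaction energy of -6.3 kcal/mol in electronic energy at B3LYP-D3/TZVP in the gas phase (between the molecules of the two sides, each as the data set optimised it on its own). And the way back? For that the calculation gives a reverse barrier in electronic energy at B3LYP-D3/TZVP in the gas phase (above the product as the data set optimised it on its own) that comes to 54.7 kcal/mol.

In short: a barrier of 48.4 kcal/mol in electronic energy at B3LYP-D3/TZVP in the gas phase (above the reactant as the data set optimised it on its own); N5-C3 at 1.76 Å and C3-N4 at 1.74 Å at the transition state.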